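Look at what the reacting atoms carry in this reaction: `C=CC[N+:9](=[CH2:3])[O-:4].CC(C)(C)[C:1]#[CH:6]>>C=CC[N:9]1[CH2:3][CH:6]=[C:1](C(C)(C)C)[O:4]1`. On the left, C3 carries two hydrogens and nothing else. N9, the atom between C3 and O4, carries the allyl group and a formal positive charge, while O4 carries a formal negative charge. On the partner, C6 carries one hydrogen and C1 carries the tert-butyl group. Which bonds must change? Two bonds form, C3-C6 and O4-C1. C3-N9 drops to a single bond, and the triple bond C6-C1 ends as a double bond. The product ring holds five atoms.

As drawn, from left to right, this step is a 1,3-dipolar cycloaddition of a nitrone to an alkyne.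

What would you expect for the barrier before any calculation? The forecaster reasoned that the alkyne was unactivated and that no polarised partner would push the reaction along. The forecaster judged that the tert-butyl group next to the slender oxygen would add little cost at the transition state. The barrier should then be that of a plain cycloaddition between two neutral partners. And the energy released? The forecaster reasoned that trading the triple bond and the pi system of the nitrone for two sigma bonds and a ring double bond should release a lot of energy.

One convention before any figure: energies are given in electronic energy at ωB97M-V/def2-TZVP//B3LYP-D3(BJ)/def2-SVP in the gas phase and a barrier is counted from the separated molecules, unless something else is named. So how high is the saddle point? The calculation finds an 11.1 kcal/mol barrier at ωB97M-V/def2-TZVP//B3LYP-D3(BJ)/def2-SVP in the gas phase, in electronic energy, above the separated molecules. The blind forecast of 15.0 kcal/mol for the barrier in electronic energy above the separated molecules at ωB97M-V/def2-TZVP//B3LYP-D3(BJ)/def2-SVP in the gas phase lies 3.9 kcal/mol over the calculated value.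

Now change the kind of energy, one step at a time, and watch that same saddle point. Zero-point energy comes in with a 12.2 kcal/mol barrier at ωB97M-V/def2-TZVP//B3LYP-D3(BJ)/def2-SVP in the gas phase, in electronic energy with zero-point energy, above the separated molecules. Going from electronic energy to electronic energy with zero-point energy at B3LYP-D3(BJ)/def2-SVP in the gas phase raises the barrier, counted from the separated molecules, by 1.1 kcal/mol. Enthalpy is next, with an 11.8 kcal/mol barrier at ωB97M-V/def2-TZVP//B3LYP-D3(BJ)/def2-SVP in the gas phase, in enthalpy, above the separated molecules. And free energy? You now meet a 24.3 kcal/mol barrier at ωB97M-V/def2-TZVP//B3LYP-D3(BJ)/def2-SVP in the gas phase, in free energy (harmonic, 1 atm), above the separated molecules. Going from electronic energy to free energy (harmonic, 1 atm) at B3LYP-D3(BJ)/def2-SVP in the gas phase raises the barrier, counted from the separated molecules, by 13.2 kcal/mol.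

What about the soft vibrations? The treatment of low modes after Grimme gives each vibration an entropy between that of a harmonic oscillator and that of a free rotor, closer to the rotor the softer the vibration is, while zero-point energy and enthalpy stay harmonic. That treatment brings you to a 25.1 kcal/mol barrier at ωB97M-V/def2-TZVP//B3LYP-D3(BJ)/def2-SVP in the gas phase, in free energy (low modes after Grimme, 1 atm), above the separated molecules. Change the standard state and the harmonic case stands at a 22.4 kcal/mol barrier at ωB97M-V/def2-TZVP//B3LYP-D3(BJ)/def2-SVP in the gas phase, in free energy (harmonic, 1 M), above the separated molecules. The low-mode case in that standard state stands at a 23.2 kcal/mol barrier at ωB97M-V/def2-TZVP//B3LYP-D3(BJ)/def2-SVP in the gas phase, in free energy (low modes after Grimme, 1 M), above the separated molecules.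

Next, hold the geometries still and vary the method. Keeping the structures of the saddle point and of the minima on both sides as B3LYP-D3(BJ)/def2-SVP gave them, the barrier in electronic energy above the separated molecules in the gas phase is 5.8 kcal/mol at B3LYP-D3(BJ)/def2-SVP, 7.3 kcal/mol at M06-2X/6-31G(d), 4.6 kcal/mol at PBE0-D3(BJ)/def2-SVP and 11.1 kcal/mol at ωB97M-V/def2-TZVP. Take two of those changes one by one. In electronic energy in the gas phase, the change from B3LYP-D3(BJ)/def2-SVP to M06-2X/6-31G(d)//B3LYP-D3(BJ)/def2-SVP raises the barrier, counted from the separated molecules, by 1.5 kcal/mol. In electronic energy in the gas phase, the change from B3LYP-D3(BJ)/def2-SVP to PBE0-D3(BJ)/def2-SVP//B3LYP-D3(BJ)/def2-SVP lowers the barrier, counted from the separated molecules, by 1.2 kcal/mol.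

Where does the step lead? The path shows a -44.8 kcal/mol reaction energy at B3LYP-D3(BJ)/def2-SVP in the gas phase, in electronic energy, between the minima at the two ends of the path. It also shows a -47.9 kcal/mol reaction energy at ωB97M-V/def2-TZVP//B3LYP-D3(BJ)/def2-SVP in the gas phase, in electronic energy, between the minima at the two ends of the path. The two sides show a -53.1 kcal/mol reaction energy at ωB97M-V/def2-TZVP//B3LYP-D3(BJ)/def2-SVP in the gas phase, in electronic energy, between the separate, relaxed molecules of the two sides. The blind forecast of -40.0 kcal/mol for the reaction energy in electronic energy between the separate, relaxed molecules of the two sides at ωB97M-V/def2-TZVP//B3LYP-D3(BJ)/def2-SVP in the gas phase lies 13.1 kcal/mol over the calculated value.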